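The forecaster's first thought, as I retell it: this step would be the reverse of an epoxide falling back to a carbonyl group by a shift of hydrogen. I set the structures down before going on. The reactant is `C1C[C:7](=[O:5])[CH2:9]O1`, a ring of five atoms with one ring oxygen and a ketone. The product is `C1C[C@@H:7]2[O:5][C@@H:9]2O1`, where a ring of three atoms sits on the side of the old one. I read off the changes. C9-H9 breaks. C7-H9 forms. O5-C9 forms, and that closes the small ring. O5-C7 drops to a single bond. C9 also carries the ring oxygen. The four reacting atoms make a ring of four at the transition state.

Now the reasoning toward the guesses. The forecaster reasoned that a carbon-oxygen double bond should be worth much more than a three-membered ring with a single bond. The step was therefore expected to cost energy. From that, the forecaster concluded that the crossing would lie close to the product. It pictured the epoxide ring as almost closed there, and it pictured H9 as almost at rest on C7. The forecaster thought the ring oxygen on C9 could cushion the positive character left as H9 departs, and it thought that this would trim the barrier somewhat. The forecaster argued that fusing the small ring onto the other would keep the product high, so the barrier should stay large. So the forming O5-C9 contact was expected to be short already. The breaking C9-H9 bond was expected to be stretched well past its normal length.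

I turn to the calculation, geometry to begin with. I start with the hydrogen where it begins: the optimised reactant has a C9-H9 distance of 1.11 Å at the reactant end of the path. At the saddle point I find a C9-H9 distance of 2.02 Å at the transition state. On this bond, the forecast of 1.50 Å for C9-H9 came out 0.52 Å too short. Where has H9 gone? The same structure shows a C7-H9 distance of 1.17 Å, set against a C7-H9 distance of 1.10 Å at the product end of the path. Then the ring closure. The computed saddle point has an O5-C9 distance of 2.39 Å at the transition state, and the product end has an O5-C9 distance of 1.42 Å at the product end of the path. The blind forecast of 1.75 Å for O5-C9 at the transition state came out 0.64 Å too short.

Next I want bond orders, and I need a convention: by bond order is meant the Wiberg bond order in the IAO basis, by charge the IAO charge. For the hydrogen's new bond, C7-H9 has made 82% of its change in bond order at the transition state. For its old bond, C9-H9 has made 94% of its change in bond order. For the oxygen's new bond, O5-C9 has made 25% of its change in bond order. Over the set, the three forming and breaking bonds have made 67% of their change in bond order on average. As for the look of the crossing, the blind forecast that the transition state would be late holds: this is a late transition state. I also ask about the sequence: along the path O5-C9 lags behind C9-H9, and along the path the bonds change in one stage.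

What do the charges do? On O5 the calculation gives a charge of -0.38 e on O5 at the reactant end of the path and a charge of -0.64 e on O5 at the transition state. On C9 I read a charge of -0.10 e on C9 at the reactant end of the path and a charge of 0.20 e on C9 at the transition state.

Energy is what remains. The convention comes before any value: unless something else is named, an energy here is an electronic energy at B3LYP-D3(BJ)/def2-SVP in the gas phase, and a barrier is counted from the minimum at the reactant end of the path. Between the two minima I get a reaction energy in electronic energy between the minima at the two ends of the path at B3LYP-D3(BJ)/def2-SVP in the gas phase that comes to 20.8 kcal/mol. How high is the crossing at other functionals? One single point yields a 66.8 kcal/mol barrier in electronic energy above the minimum at the reactant end of the path at M06-2X/def2-TZVP//B3LYP-D3(BJ)/def2-SVP in the gas phase. Another yields a 66.0 kcal/mol barrier in electronic energy above the minimum at the reactant end of the path at ωB97M-V/def2-TZVP//B3LYP-D3(BJ)/def2-SVP in the gas phase. On the optimised path itself stands a 66.5 kcal/mol barrier in electronic energy above the minimum at the reactant end of the path at B3LYP-D3(BJ)/def2-SVP in the gas phase. For the height, the blind forecast of 76.0 kcal/mol for the barrier in electronic energy above the minimum at the reactant end of the path at B3LYP-D3(BJ)/def2-SVP in the gas phase came out 9.5 kcal/mol too high.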